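`[CH:9]#[N+:3][CH2-:1].COC(OC)[CH:7]=[C:2](C)C>>COC(OC)[C@@H:7]1[CH:9]=[N:3][CH2:1][C:2]1(C)C`

`[CH:9]#[N+:3][CH2-:1].CCOC(=O)[CH:7]=[C:2](C)C>>CCOC(=O)[C@H:7]1[CH:9]=[N:3][CH2:1][C:2]1(C)C`

The two reactions drawn here belong to one class: read from left to right, each is a 1,3-dipolar cycloaddition of a nitrile ylide to an alkene.

One group separates the two drawings: the substituent on C7 of the alkene is, in the dimethoxymethyl member, a carbon bearing one hydrogen and two methoxy groups and, in the ethoxycarbonyl member, a carbonyl carbon bearing an ethoxy oxygen. The group stands on an atom that gains a bond. Everything else is shared. The other alkene carbon, C2, bears two methyl groups, and C7 bears one hydrogen besides the varied group. The partner in both members is the parent nitrile ylide, a three-atom chain: C9 carries one hydrogen and a triple bond to N3, N3 carries the formal positive charge, and C1, a methylene end, carries the formal negative charge. C9-C7 forms and C1-C2 forms, joining the two ends of the ylide to the two alkene carbons, and C7-C2 drops to a single bond. No bond breaks. The triple bond between C9 and N3 appears as a double bond in each product. Each product is a five-membered ring of four carbon atoms and one nitrogen atom. Its ring runs C7, C9, N3, C1, C2, with the two methyl groups on C2 and the varied group on C7.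

All barriers here come from one level, B3LYP-D3(BJ)/def2-SVP, in the gas phase; the two barriers have the same kind of zero: the separated molecules; no lower barrier is named where the two lie within 1.0 kcal/mol; one set of geometries, from B3LYP-D3(BJ)/def2-SVP, serves both kinds of energy, and the harmonic frequencies come from there too; a zero-point-corrected energy holds the electronic energy and the zero-point energy of the harmonic vibrations.

In electronic energy, the dimethoxymethyl member has a barrier of 7.1 kcal/mol and the ethoxycarbonyl member one of 5.2 kcal/mol: the ethoxycarbonyl member has the lower barrier, by 1.9 kcal/mol.

The barriers in the zero-point-corrected energy are 8.4 kcal/mol for the dimethoxymethyl member and 6.7 kcal/mol for the ethoxycarbonyl member; the ethoxycarbonyl member's is the lower by 1.7 kcal/mol.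

With the change of the kind of energy the dimethoxymethyl member's barrier moves by +1.3 kcal/mol and the ethoxycarbonyl member's by +1.5 kcal/mol; the ethoxycarbonyl member's barrier less the dimethoxymethyl member's makes a gap of -1.9 kcal/mol before the change and of -1.7 kcal/mol after, a move of 0.2 kcal/mol.

Among 128 counted pairs that 130 reactions of the class form, barriers move by 1.3 kcal/mol in the median, gaps by 0.2 kcal/mol, each taken without its sign; in eight of ten pairs the gap moves by 0.4 kcal/mol at most; of the 94 pairs whose gap is called in electronic energy, the order in the zero-point-corrected energy is the same in 93, the reverse in none and too close to call in 1; the class's count takes in this pair too.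

When a further pair of the class is taken up, take the gap in electronic energy as the estimate of the gap in the zero-point-corrected energy, usually to within 0.4 kcal/mol; a barrier by itself moves by 1.3 kcal/mol in the median, at least twice as far as a gap (0.2 kcal/mol); these numbers leave aside how near the harmonic treatment comes to the truth.

Worked on this pair: a move of 0.2 kcal/mol, within the allowance of 0.4 kcal/mol; the ethoxycarbonyl member has the lower barrier in electronic energy and in the zero-point-corrected energy alike: the order holds.

How often such an estimate holds was counted on some computed cases of the class; for further cases it may hold less often.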